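What can be read off the drawing, with no energy yet in hand? The reaction is `Br/[CH:6]=[CH:1]/[CH:7]=[CH2:8].FC(F)[CH:2]=[O:9]>>FC(F)[C@H:2]1[C@H:6](Br)[CH:1]=[CH:7][CH2:8][O:9]1`. The diene `[CH2:8]=[CH:7]/[CH:1]=[CH:6]/Br` carries bromine on C6, and its other end, C8, is a methylene end. The aldehyde `[O:9]=[CH:2]C(F)F` offers C2 and O9. Two bonds form, C6-C2 and C8-O9, and a six-membered ring closes. In the same step C2-O9 drops to a single bond, C6-C1 and C7-C8 drop to single bonds, and C1-C7 rises to a double bond.

Where does the change sit? It sits on C2, an atom that gains a bond. In one member C2 bears the difluoromethyl group. In the other aldehyde, `[O:9]=[CH:2]c1ccccc1Cl`, C2 bears the 2-chlorophenyl group. The diene is the same in both.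

What might a chemist conclude from these drawings alone? The forecaster reasoned that the diene's occupied pi system would donate into the empty pi orbital of the carbonyl. It reasoned that the two fluorines would pull density out of that carbonyl through the sigma framework. It thought that the 2-chlorophenyl ring would conjugate with the carbonyl and would partly lose that conjugation at the transition state. The forecaster concluded that the difluoromethyl member would have the lower barrier, and it expected that gap to come from the inductive pull and the absence of lost conjugation.

Unless the sentence names something else, read every energy as electronic energy at ωB97M-V/def2-TZVP on geometries from B3LYP-D3(BJ)/def2-SVP in the gas phase and every barrier as measured from the separated molecules. On the ranking of the two members, the blind forecast that the difluoromethyl member would have the lower barrier holds: the barrier in electronic energy above the separated molecules at ωB97M-V/def2-TZVP//B3LYP-D3(BJ)/def2-SVP in the gas phase for the 2-chlorophenyl member, 27.4 kcal/mol, is higher than that for the difluoromethyl member, 22.8 kcal/mol. The blind forecast of 2.5 kcal/mol for the gap by which the difluoromethyl member would lie below the other, both barriers taken in electronic energy above the separated molecules at ωB97M-V/def2-TZVP//B3LYP-D3(BJ)/def2-SVP in the gas phase, came out 2.1 kcal/mol too small.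

What, then, does the change do to the barrier, read from one member to the other? The barrier in electronic energy above the separated molecules at ωB97M-V/def2-TZVP//B3LYP-D3(BJ)/def2-SVP in the gas phase of the difluoromethyl member lies 4.6 kcal/mol below that of the 2-chlorophenyl member.

A barrier alone says nothing about what happens at the reacting atoms, so the transition states have to be inspected. Bond orders are Wiberg bond orders in the IAO basis and charges are IAO charges, at B3LYP-D3(BJ)/def2-SVP. The atom that carries the change is C2, and its charge is the thing to ask about next. What sits there at each saddle point? The charge on C2 at the transition state of the difluoromethyl member, 0.11 e, is more negative than that at the transition state of the 2-chlorophenyl member, 0.15 e.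

How do the two forming bonds stand against each other in the member with the ring? At the transition state of the 2-chlorophenyl member, C8-O9 and C6-C2 are about equally far along.

What about the remaining atoms and the overall progress, set side by side? The two members are about the same in the mean share of their change in bond order that the two forming bonds have made, the charge on C6, the charge on C8, the charge on O9 and the synchronicity, all at the transition state.

Where does each path end, once the ring has closed? The reaction energy in electronic energy between the separate, relaxed molecules of the two sides at ωB97M-V/def2-TZVP//B3LYP-D3(BJ)/def2-SVP in the gas phase for the 2-chlorophenyl member, -26.4 kcal/mol, is higher than that for the difluoromethyl member, -32.2 kcal/mol.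

One check remains: what do the two barriers look like at the level that supplied the geometries? The barrier in electronic energy above the separated molecules at B3LYP-D3(BJ)/def2-SVP in the gas phase for the 2-chlorophenyl member, 21.5 kcal/mol, is higher than that for the difluoromethyl member, 15.3 kcal/mol.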